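For the step `C[C:3](=O)[C@:7]1(C)[CH:1]=[CH:4][C:6](CC#N)=[CH:8]1>>C[C:3](=O)[C@H:1]1[C:7](C)=[CH:8][C:6](CC#N)=[CH:4]1`, what is the barrier at each of two levels of calculation, where does this step stand among the steps of its class, and what is to be allowed for on a next step of that class?

In the reactant, the acetyl group sits on C7, joined through its carbonyl carbon C3, and C7 also bears a methyl group. C7 is a quaternary stereocentre with four single bonds. Its ring neighbours are C1 and C8, each bearing one hydrogen. C1 is double-bonded to C4, which bears one hydrogen, and C8 is double-bonded to C6, which bears the cyanomethyl group. C6 lies two ring bonds from C7 and two from C1. The reactant holds a five-membered carbon ring with two ring double bonds.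

As drawn, from left to right, this step is a [1,5]-sigmatropic shift of an acyl group around a cyclopentadiene ring.

The carbon that changes partners is C3, which keeps its oxygen and its methyl group. One bond forms and one breaks: C3-C1 forms and C3-C7 breaks. The acetyl group passes from C7 to its ring neighbour C1. In the same step, the four ring bonds between the remaining pairs change their order: C1-C4 drops to a single bond and C6-C8 drops to a single bond, while C7-C8 rises to a double bond and C4-C6 rises to a double bond. In the product `C[C:3](=O)[C@@H:1]1[CH:4]=[C:6](CC#N)[CH:8]=[C:7]1C`, C1 is the new stereocentre, bearing the acetyl group and a hydrogen, and C7 bears its methyl group on a ring double bond.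

Counted from the reactant at its lowest located minimum: electronic energies, gas phase, geometries from B3LYP-D3(BJ)/def2-SVP throughout. This step's barrier is 18.8 kcal/mol at B3LYP-D3(BJ)/def2-SVP and 19.1 kcal/mol at B3LYP-D3(BJ)/def2-TZVP: it moves by +0.3 kcal/mol. Eight of ten of the 136 steps of its class computed alike show a move between -0.4 kcal/mol and +0.8 kcal/mol, with a median of +0.3 kcal/mol: this step lies inside that span. The class's median move, +0.3 kcal/mol, is small: what counts on a next step of this class computed alike is the allowance: the barrier at B3LYP-D3(BJ)/def2-SVP with the median added came within 0.7 kcal/mol of the barrier at B3LYP-D3(BJ)/def2-TZVP in eight of ten or more of these steps. On this step itself 18.8 kcal/mol with the median added gives 19.1 kcal/mol, 0.0 kcal/mol from the 19.1 kcal/mol at B3LYP-D3(BJ)/def2-TZVP: within that allowance; taken as it is, the barrier at B3LYP-D3(BJ)/def2-SVP misses that at B3LYP-D3(BJ)/def2-TZVP by 0.3 kcal/mol; this step is itself among the 136 steps counted.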